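How do the bonds change in `CCOc1cccc[c:1]1[O:8]/[CH:4]=[N:6]/C>>CCOc1cccc[c:1]1[N:6](C)[CH:4]=[O:8]`, and what barrier does the calculation find for this step?

C1-N6 has to be made and C1-O8 has to be broken. The step drawn here, read from left to right, is a Chapman rearrangement. The reactant is built on a benzene ring with two substituents on neighbouring ring carbons. One of these carbons carries an ethoxy group, bound to the ring through its oxygen. The other is C1, the reacting ring carbon, which carries O8 and no hydrogen. The four remaining ring carbons each carry one hydrogen. O8 has two neighbours, C1 and C4. C4 carries one hydrogen, a single bond to O8 and a double bond to N6. N6 carries a methyl group and no hydrogen. The reacting atoms form a chain that runs from C1 through O8 and C4 to N6, so C1 stands three bonds from N6 in the reactant. Neither molecule carries a formal charge.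

One bond forms and one breaks: C1 gives up O8 and takes N6 as its neighbour. In the same step O8-C4 rises to a double bond and C4-N6 drops to a single bond. New in the product is a formamide unit: C4 keeps its hydrogen and now bears a double bond to O8, and N6 now bears the ring through C1, the methyl group and C4.

Gas phase, electronic energies, barriers from the reactant at its lowest located minimum; the geometries come from B3LYP-D3(BJ)/def2-SVP. This step's barrier is 47.3 kcal/mol at B3LYP/def2-SVP and 46.1 kcal/mol at B3LYP-D3(BJ)/def2-SVP: it moves by -1.2 kcal/mol. The class's own record, 102 steps computed alike: a median move of -0.3 kcal/mol, eight of ten from -1.2 kcal/mol to +0.2 kcal/mol: this step lies at the lower edge of that span. Between B3LYP/def2-SVP and B3LYP-D3(BJ)/def2-SVP the class's median move is small, -0.3 kcal/mol: on a next step of this class computed alike it is the allowance that counts: 0.9 kcal/mol around the barrier at B3LYP/def2-SVP with the median added, as in eight of ten or more of these steps. Held against this step: the sum, 47.0 kcal/mol, lies 0.9 kcal/mol from the barrier at B3LYP-D3(BJ)/def2-SVP, 46.1 kcal/mol: inside the allowance.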